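In `[CH:7]#[N+:8][CH2-:9].CS[CH:4]=[CH2:6]>>CS[C@@H:4]1[CH2:9][N:8]=[CH:7][CH2:6]1` a methylthio group sits on C4, its neighbour C6 is a methylene end, C9 is a second methylene end, and C7 carries one hydrogen.

The step drawn here, read from left to right, is a 1,3-dipolar cycloaddition of a nitrile ylide to an alkene.

What is each molecule? The nitrile ylide `[CH:7]#[N+:8][CH2-:9]` is an open chain with a triple bond from C7 to N8; N8 bears the positive formal charge and C9 the negative one. The alkene `[CH2:6]=[CH:4]SC` has its double bond between C4 and C6.

Which bonds change? Two bonds form: C7-C6 and C9-C4. C6-C4 drops to a single bond.

What is drawn on the right? The product `CS[C@H:4]1[CH2:6][CH:7]=[N:8][CH2:9]1` is a five-membered ring. In it N8 is neutral, with a double bond to C7, and C4 is a stereocentre.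

Barriers are told in electronic energy, at B3LYP-D3(BJ)/def2-SVP; each barrier stands above the separated molecules; every structure stays as optimised in the gas phase; a solvent model changes the energy alone.

For this step a barrier of 7.3 kcal/mol in the gas phase stands beside one of 9.7 kcal/mol in a conductor-like polarizable continuum model of acetonitrile; the shift with the change of medium is +2.4 kcal/mol.

Across the 166 steps counted in this class, a median shift of +1.8 kcal/mol is found, and a span of +0.8 kcal/mol to +2.7 kcal/mol for eight of ten; this step belongs to those counted and lies within that span.

If a further step of this class is in question, its barrier in the gas phase plus 1.8 kcal/mol stands for the one in the conductor-like model of acetonitrile; the margin on that is 1.0 kcal/mol, the span's greatest distance from the median; the margin takes up the spread of the shift: how near a continuum model comes to a real solvent is another matter; with 1.0 kcal/mol of margin on 1.8 kcal/mol, eight cases of ten share the sign of the shift, while its size runs from +0.8 kcal/mol to +2.7 kcal/mol.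

Worked through for this step, 7.3 kcal/mol plus 1.8 kcal/mol equals 9.1 kcal/mol, while the conductor-like model of acetonitrile gives 9.7 kcal/mol, a distance of 0.6 kcal/mol, inside the margin; with nothing added the gap would be 2.4 kcal/mol.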